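`C[C@@H:6]1[CH:5]=[C:4](C(F)(F)F)[CH2:2][C:9]1=[O:7]>>C/[CH:6]=[CH:5]/[C:4](C(F)(F)F)=[CH2:2].[C-:9]#[O+:7]`

`CC(C)(C)[C:4]1=[CH:5][C@@H:6](C)[C:9](=[O:7])[CH2:2]1>>CC(C)(C)[C:4](/[CH:5]=[CH:6]/C)=[CH2:2].[C-:9]#[O+:7]`

As drawn, from left to right, either reaction is a cheletropic loss of carbon monoxide from a cyclic ketone to a diene.

What stays the same in both reactions is the ring: a five-membered carbon ring with one ketone group and one double bond. The ketone carbon C9 carries O7 and is joined to C6 and C2. C6 bears a methyl group and a hydrogen, C2 is a methylene carbon, and the ring double bond joins C5 and C4. In the trifluoromethyl member and the tert-butyl member alike, C6-C9 and C2-C9 break, which releases C9 and O7 as carbon monoxide; no new connection between atoms forms. Within the remaining four-carbon chain, C5-C4 drops to a single bond, while C6-C5 and C4-C2 each rise to a double bond. C9-O7 rises from a double bond to the triple bond of carbon monoxide. The one group that differs stands on C4: the trifluoromethyl group in the trifluoromethyl member, the tert-butyl group in the tert-butyl member. C4 has no bond that breaks; it is directly bonded to C2, which gives up its bond to C9, and it stands one atom away from C6, with C5 between them. Besides carbon monoxide, each reaction gives an open-chain diene with the methyl group on C6, the varied group on C4 and a terminal methylene at C2.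

Both members' barriers are counted from the reactant at its lowest located minimum; the kind of energy and the medium stay the same throughout: electronic energy, in the gas phase; no lower barrier is named where the two lie within 1.0 kcal/mol; the energies at both levels rest on the geometries optimised at B3LYP-D3(BJ)/def2-SVP. The trifluoromethyl member's barrier stands at 52.2 kcal/mol and the tert-butyl member's at 54.7 kcal/mol at B3LYP/def2-SVP; the gap is 2.5 kcal/mol, and the lower barrier is the trifluoromethyl member's. The trifluoromethyl member comes to a barrier of 51.5 kcal/mol at B3LYP-D3(BJ)/def2-SVP, the tert-butyl member to one of 53.5 kcal/mol: the two lie 2.0 kcal/mol apart, and the trifluoromethyl member has the lower barrier. From B3LYP/def2-SVP to B3LYP-D3(BJ)/def2-SVP the trifluoromethyl member's barrier moves by -0.7 kcal/mol and the tert-butyl member's by -1.2 kcal/mol; the gap between the two, counted as the tert-butyl member's barrier less the trifluoromethyl member's, changes from +2.5 kcal/mol to +2.0 kcal/mol, by 0.5 kcal/mol. Among 320 counted pairs that 264 reactions of the class form, barriers move by 1.0 kcal/mol in the median, gaps by 0.3 kcal/mol, each taken without its sign; in eight of ten pairs the gap moves by 0.6 kcal/mol at most; the order that is called at B3LYP/def2-SVP, in 129 pairs, stands at B3LYP-D3(BJ)/def2-SVP in 110, is turned round in none and is too close to call in 19; this pair is among those counted. Should a further pair of this class come up, the gap at B3LYP-D3(BJ)/def2-SVP is estimated as the gap at B3LYP/def2-SVP, plus or minus 0.6 kcal/mol in eight cases of ten; a barrier by itself moves by 1.0 kcal/mol in the median, at least twice as far as a gap (0.3 kcal/mol); none of these numbers says how accurate either level is. This pair's gap moves by 0.5 kcal/mol, within the 0.6 kcal/mol that eight of ten keep; the order of the two holds, with the trifluoromethyl member the lower at B3LYP/def2-SVP as at B3LYP-D3(BJ)/def2-SVP.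

How often such an estimate holds was counted on some computed cases of the class; for further cases it may hold less often.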